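Two bonds have to be made in `N#CC[N:3]=[N+:2]=[N-:5].c1cncc([C:8]#[CH:1])c1>>N#CC[n:3]1[n:2][n:5][cH:1][c:8]1-c1cccnc1`: N3-C8 and N5-C1, and no bond breaks as drawn. The azide `N#CC[N:3]=[N+:2]=[N-:5]` is a chain of three nitrogens: N3 carries the cyanomethyl group, N2 stands in the middle with the formal positive charge, and N5 at the end has the formal negative charge. The alkyne `[CH:1]#[C:8]c1cccnc1` has its triple bond between C8 and C1: C8 carries the pyridine ring, at a ring carbon separated from the ring nitrogen by one further ring carbon, and C1 is the terminal carbon with the hydrogen. Neither the cyano group nor the pyridine ring holds a labelled atom. The pairing is fixed by the product as drawn: N3 goes to C8 and N5 goes to C1. The product `N#CC[n:3]1[n:2][n:5][cH:1][c:8]1-c1cccnc1` is a triazole, a five-membered ring of three adjacent nitrogens and two carbons. Going round it, N3 is joined to N2, N2 to N5, N5 to C1, C1 to C8 and C8 back to N3. The cyanomethyl group stays on N3, the pyridine ring stays on C8 and the hydrogen stays on C1, so the two substituents stand on neighbouring ring atoms. N2 stands between N3 and N5 in the azide and in the product alike, and takes on no new partner. Three drawn multiple bonds also change their character. C8-C1 is a triple bond in the alkyne and a ring bond in the product. N3-N2 and N2-N5 are double bonds in the azide and ring bonds in the product. The formal charges on N2 and N5 are gone from the product as drawn. What stands between the two ends of the step is one saddle point, and its height is the question.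

No structure was relaxed in a solvent: each number there rests on single points at the gas-phase geometries and is set against the gas phase; energies are electronic, at B3LYP-D3(BJ)/def2-SVP, the barrier counted from the complex of the two partners; 0.5 kcal/mol or less counts as about the same. The calculation finds a barrier of 19.2 kcal/mol in the gas phase for this step. The conductor-like model raises the barrier by 0.6 kcal/mol in acetonitrile and raises it by 0.4 kcal/mol in toluene: the second counts as about the same as in the gas phase. SMD raises the barrier by 0.1 kcal/mol in acetonitrile and lowers it by 0.5 kcal/mol in toluene: both count as about the same as in the gas phase. For toluene SMD leaves the barrier 0.9 kcal/mol below the conductor-like model's, the larger of the two gaps between the models. Charges are IAO charges. The labelled atoms are N3, N2 and N5 of the azide chain and C8 and C1 of the alkyne, and at them the bonds N3-C8 and N5-C1 form, while N3-N2, N2-N5 and C8-C1 become ring bonds of the product. Signs aside, the labelled atoms bear 0.26 e less charge at the transition state than at the reactant end of the path. Of every 100 steps computed alike whose labelled atoms bear over 0.10 e less charge, signs aside, at the transition state, acetonitrile in the conductor-like model lowers the barrier in 30, leaves it about the same in 35 and raises it in 35: this step is one of the 35 with the higher barrier; in SMD acetonitrile leaves this step's barrier about the same.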